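Notes to self on this cycloaddition. Start with `COc1ccc([CH:3]=[N+:4]=[N-:9])cc1`: the diazo carbon C3 carries one hydrogen and a para-methoxyphenyl ring, C3 is double-bonded to the central nitrogen N4, and N4 is bonded to the terminal nitrogen N9. N4 has the formal plus charge and N9 the formal minus charge. The partner is `[CH:1]#[C:5]CF`, a terminal alkyne: C1 is the end with the hydrogen, and C5 is the end that bears the fluoromethyl group. So one end of the diazo unit carries the aryl ring and the other is a bare nitrogen, while one end of the alkyne carries a group and the other a hydrogen.

That gives a fork, because the ends can pair up in two ways. One way, the substituted carbon at nitrogen path, is drawn as `COc1ccc([CH:3]=[N+:4]=[N-:9])cc1.FC[C:5]#[CH:1]>>COc1ccc([C@@H:3]2[N:4]=[N:9][C:5](CF)=[CH:1]2)cc1`. Two bonds form there: C3-C1 and N9-C5. C1 ends up standing between the carbon with the aryl ring and the carbon with the fluoromethyl group. The other way, the substituted carbon at carbon path, is drawn as `COc1ccc([CH:3]=[N+:4]=[N-:9])cc1.FC[C:5]#[CH:1]>>COc1ccc([C@H:3]2[N:4]=[N:9][CH:1]=[C:5]2CF)cc1`. Two bonds form here as well: C3-C5 and N9-C1. This time the aryl ring and the fluoromethyl group sit on neighbouring ring carbons. Either way the product ring has five atoms: C3, N4, N9 and the two alkyne carbons. C3-N4 drops to a single bond and C1-C5 drops from a triple to a double bond on both paths.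

From the structures alone, the forecaster reasoned that C3 would be the nucleophilic end of the diazo unit. It expected the methoxy group to push further density onto C3. The forecaster thought that the fluoromethyl group would be mildly withdrawing. C1 was expected to accept electrons best and to have the larger empty-orbital lobe. Pairing C3 with C1 should then suit the electronics, and it should also bring the aryl-bearing carbon to the terminal carbon of the alkyne. The small nitrogen N9 would sit next to the fluoromethyl-bearing carbon on that path. The forecaster argued that the rival path would press the aryl ring against the fluoromethyl group and would pair C3 with the less electrophilic alkyne carbon. The forecaster expected that the substituted carbon at nitrogen path would have the lower barrier.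

Unless something else is named, barriers are counted from the separated molecules and given in electronic energy, in the gas phase, at ωB97M-V/def2-TZVP//B3LYP-D3(BJ)/def2-SVP. The blind forecast that the substituted carbon at nitrogen path would have the lower barrier does not hold: the barrier in electronic energy above the separated molecules at ωB97M-V/def2-TZVP//B3LYP-D3(BJ)/def2-SVP in the gas phase on the substituted carbon at carbon path, 13.3 kcal/mol, and that on the substituted carbon at nitrogen path, 12.4 kcal/mol, are about the same.

Now the saddle points, where the reacting atoms form a ring of five atoms on both paths. On the substituted carbon at nitrogen path the optimised structure has C3-C1 at 2.20 Å and N9-C5 at 2.36 Å at the transition state of the substituted carbon at nitrogen path. Over on the substituted carbon at carbon path the calculation finds C3-C5 at 2.29 Å and N9-C1 at 2.23 Å at the transition state of the substituted carbon at carbon path. The gap between the two barriers is the next thing to look at. The barrier in electronic energy above the separated molecules at ωB97M-V/def2-TZVP//B3LYP-D3(BJ)/def2-SVP in the gas phase of the substituted carbon at nitrogen path and that of the substituted carbon at carbon path lie 0.9 kcal/mol apart, which counts as about the same. The substituted carbon at nitrogen path and the substituted carbon at carbon path lie too close to name a winner.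

How far have the new bonds come at these two points? Bond orders are Wiberg bond orders in the IAO basis, at B3LYP-D3(BJ)/def2-SVP. C3-C1 stands at 30% of its change in bond order at the transition state of the substituted carbon at nitrogen path, and N9-C5 stands at 21% of its change in bond order. Then the other path. C3-C5 stands at 27% of its change in bond order at the transition state of the substituted carbon at carbon path, and N9-C1 stands at 26% of its change in bond order. At the transition state of the substituted carbon at carbon path, C3-C5 and N9-C1 are about equally far along. As for position along the path, the transition state is early in both paths.

The products come next, each with its ring closed. The reaction energy in electronic energy between the separate, relaxed molecules of the two sides at ωB97M-V/def2-TZVP//B3LYP-D3(BJ)/def2-SVP in the gas phase on the substituted carbon at carbon path, -55.8 kcal/mol, and that on the substituted carbon at nitrogen path, -55.9 kcal/mol, are about the same. Last, the barriers once more, at the level of the geometries. The barrier in electronic energy above the separated molecules at B3LYP-D3(BJ)/def2-SVP in the gas phase on the substituted carbon at carbon path, 10.0 kcal/mol, and that on the substituted carbon at nitrogen path, 9.1 kcal/mol, are about the same.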